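On seeing `C/N=C(/O)C[C-]=[NH2+]` beside `C=C(N)/C(O)=N\C`, the forecaster thought of a shift of a carbon group from one atom to its neighbour. The drawn structures allow that reading. In the labelled reaction `C/N=[C:5](/O)[CH2:1][C-:2]=[NH2+:8]>>C/N=[C:5](/O)[C:2]([NH2:8])=[CH2:1]`, C2 carries a formal negative charge and is drawn with a double bond to N8, which carries the formal positive charge. C1 is a methylene group that links C2 to C5. C5 bears the hydroxyl group and the methylimino group. On the product side C5 is attached to C2, and both formal charges are gone. So C5-C2 forms and C5-C1 breaks. C2-N8 drops to a single bond, and C2-C1 rises to a double bond.

The forecaster pictured a bridged arrangement of three atoms, in which C5 would be partly bonded to both C1 and C2. It reasoned that the product would gain a carbon-carbon double bond and shed the separation of charge, so that the step should release much energy. The forecaster concluded that the transition state should therefore lie on the reactant side. It expected C5-C1 to be only moderately stretched there, and it expected C5-C2 to be still long. On the height of the barrier the forecaster argued in two directions. It thought that the amino group on C2 would stabilise the reacting centre and would make the migration more costly. It held that the unsaturated carbon C5 should migrate readily. The forecaster judged that moving a carbon would cost more than moving a hydrogen. Weighing these points, it guessed a barrier of middling height.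

The geometry of the saddle point comes before any energy. The reacting atoms C1, C2 and C5 form a ring of three atoms, and the calculation gives C5-C2 at 1.67 Å and C5-C1 at 1.70 Å at the transition state. For reference, the calculation places C5-C1 at 1.51 Å at the reactant end of the path and C5-C2 at 1.50 Å at the product end of the path. How far the two bonds have changed is a matter of bond orders; the charges are IAO charges and the bond orders are of Wiberg's kind, in the IAO basis, at B3LYP-D3(BJ)/def2-SVP. By that count, C5-C2 stands at 64% of its change in bond order at the transition state, and C5-C1 stands at 35% of its change in bond order. Over both bonds, the two forming and breaking bonds have made 50% of their change in bond order on average.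

The energies need a convention: energies are given in electronic energy at ωB97M-V/def2-TZVP//B3LYP-D3(BJ)/def2-SVP in the gas phase, unless something else is named, and a barrier is counted from the minimum at the reactant end of the path. The calculation gives a barrier of 30.8 kcal/mol in electronic energy above the minimum at the reactant end of the path at ωB97M-V/def2-TZVP//B3LYP-D3(BJ)/def2-SVP in the gas phase. For the step as a whole it gives a reaction energy of -30.3 kcal/mol in electronic energy between the minima at the two ends of the path at ωB97M-V/def2-TZVP//B3LYP-D3(BJ)/def2-SVP in the gas phase.

The verdicts can now be taken item by item. For the new bond, the blind forecast of 2.10 Å for C5-C2 at the transition state came out 0.43 Å too long. For the old bond, the forecast of 1.82 Å for C5-C1 came out 0.12 Å too long, which counts as a hit. On the position of the saddle point along the path, the blind forecast that the transition state would be early does not hold: this is a central transition state. On the energy, the blind forecast of 20.0 kcal/mol for the barrier in electronic energy above the minimum at the reactant end of the path at ωB97M-V/def2-TZVP//B3LYP-D3(BJ)/def2-SVP in the gas phase came out 10.8 kcal/mol too low.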